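`FC(F)[CH2:7]/[CH:8]=[CH:4]\[CH:2]=[CH:3]/[CH:9]=[CH2:11]>>FC(F)/[CH:7]=[CH:8]/[CH:4]=[CH:2]\[CH:3]=[CH:9]/[CH3:11]`

`NC(=O)[CH2:7]/[CH:8]=[CH:4]\[CH:2]=[CH:3]/[CH:9]=[CH2:11]>>NC(=O)/[CH:7]=[CH:8]/[CH:4]=[CH:2]\[CH:3]=[CH:9]/[CH3:11]`

Each of the two reactions drawn here, read from left to right, is a [1,7]-sigmatropic hydrogen shift.

Same in both: an open chain of seven carbons, running C7, C8, C4, C2, C3, C9, C11. C7 is a saturated carbon carrying H7. The three double bonds drawn in each reactant are C8-C4, C2-C3 and C9-C11, alternating with single bonds, and C11 is a methylene end. The bond changes are also shared: H7-C11 forms and H7-C7 breaks. In the drawing, C7-C8, C4-C2 and C3-C9 each rise to a double bond, while C8-C4, C2-C3 and C9-C11 each drop to a single bond.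

The one thing changed is the group on C7. The difluoromethyl member has a carbon bearing two fluorines and a hydrogen there; the carbamoyl member has a carbonyl carbon bearing an oxygen and an amino nitrogen. Either way, the group is bonded directly to a reacting atom, C7, the carbon that gives up H7, and stands at the opposite end of the chain from C11.

Each product is again an open-chain triene, now with a methyl end at C11, and with C7 a double-bond carbon that still carries its group and one hydrogen.

Two barriers that lie 1.0 kcal/mol or less apart count as too close to call; for either member a barrier is the height above the reactant at its lowest located minimum; the numbers compared are barriers at B3LYP-D3(BJ)/def2-SVP in the gas phase; both kinds of energy rest on the geometries computed at B3LYP-D3(BJ)/def2-SVP, and the harmonic frequencies are computed there too; the free energies are for 298.15 K, each molecule taken as an ideal gas at 1 atm.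

In electronic energy one finds a barrier of 21.8 kcal/mol for the difluoromethyl member and of 18.9 kcal/mol for the carbamoyl member; the carbamoyl member's is the lower by 2.9 kcal/mol.

In free energy the barrier is 21.1 kcal/mol for the difluoromethyl member and 18.1 kcal/mol for the carbamoyl member; between the two lies a gap of 3.0 kcal/mol, the carbamoyl member being the lower.

The barriers move by -0.7 kcal/mol for the difluoromethyl member and by -0.8 kcal/mol for the carbamoyl member between electronic energy and free energy: the gap (the carbamoyl member's barrier less the difluoromethyl member's) goes from -2.9 kcal/mol to -3.0 kcal/mol and so moves by 0.1 kcal/mol.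

Over 164 counted pairs, made of 66 reactions of this class, by size, the median move is 0.7 kcal/mol for a barrier and 0.3 kcal/mol for a gap, and eight gaps of ten move by 0.7 kcal/mol or less; of the 102 pairs whose gap is called in electronic energy, the order in free energy is the same in 79, the reverse in none and too close to call in 23; this pair is one of those counted.

For a further pair of this class, take the gap in electronic energy as the estimate of the gap in free energy, usually to within 0.7 kcal/mol; against a gap's 0.3 kcal/mol, a barrier's own median move is 0.7 kcal/mol: twice as much or more; these numbers leave aside how near the harmonic treatment comes to the truth.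

Here the gap moves by 0.1 kcal/mol, which is within the allowance of 0.7 kcal/mol; the carbamoyl member has the lower barrier in electronic energy and in free energy alike: the order holds.

How often such an estimate holds was counted on some computed cases of the class; for further cases it may hold less often.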